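A: The step as drawn: `[H]/[N:4]=[C:8](\CO)[CH:5](C)[NH2:6]>>[H]/[N:6]=[C:5](\C)[CH:8](CO)[NH2:4]`. The forecaster thought of a double hydrogen migration that would carry the imine from C8 to C5.

B: Which bonds does that touch?

A: As drawn, C8-H5 forms and C5-H5 breaks, so one hydrogen passes from carbon to carbon. N4-H6 forms and N6-H6 breaks, so the other passes from nitrogen to nitrogen. C5-N6 rises to a double bond, and C8-N4 drops to a single bond.

B: What cost did the forecaster see in that?

A: The forecaster reasoned that both hydrogens had to sit in bridging positions at once, with no outside shuttle. It judged this intrinsically costly. The shift from carbon to carbon was expected to be the main expense. The forecaster argued that the transfer between the nitrogens would ride along more cheaply because the lone pair on N6 could assist it. The forecaster inferred its barrier from those two costs.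

B: And the shape of the saddle point?

A: The forecaster reasoned that reactant and product were nearly mirror images, with a methyl group on C5 and a hydroxymethyl group on C8. So the transition state should be central, with C8-H5 and N6-H6 both stretched.

B: Then to the calculation. How high is the step?

A: For the energies, energies are given in electronic energy at ωB97M-V/def2-TZVP//B3LYP-D3(BJ)/def2-SVP in the gas phase, unless something else is named, and a barrier is counted from the minimum at the reactant end of the path. In the calculation, the barrier in electronic energy above the minimum at the reactant end of the path in the gas phase, always with the saddle point and the minima on both sides as optimised at B3LYP-D3(BJ)/def2-SVP, comes to 42.7 kcal/mol at B3LYP-D3(BJ)/def2-SVP, 45.7 kcal/mol at M06-2X/def2-TZVP and 45.5 kcal/mol at ωB97M-V/def2-TZVP. The blind forecast of 54.0 kcal/mol for the barrier in electronic energy above the minimum at the reactant end of the path at ωB97M-V/def2-TZVP//B3LYP-D3(BJ)/def2-SVP in the gas phase lies 8.5 kcal/mol over the calculated value.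

B: And the two ends of the path?

A: The calculation finds a reaction energy in electronic energy between the minima at the two ends of the path at ωB97M-V/def2-TZVP//B3LYP-D3(BJ)/def2-SVP in the gas phase that comes to -8.3 kcal/mol.

B: What of the forming C8-H5?

A: The product carries C8-H5 at 1.11 Å at the product end of the path, and the saddle point carries C8-H5 at 1.32 Å at the transition state. The forecast of 1.40 Å for C8-H5 is 0.08 Å longer than the calculated value and counts as a hit.

B: And the breaking N6-H6?

A: The reactant has N6-H6 at 1.02 Å at the reactant end of the path, and the optimised saddle point has N6-H6 at 1.04 Å at the transition state. The forecast of 1.30 Å for N6-H6 is 0.26 Å longer than the calculated value.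

B: What about C5-H5 and N4-H6, the remaining pair?

A: The reacting atoms form a ring of six atoms at the transition state. For that pair the optimised structure shows C5-H5 at 1.59 Å and N4-H6 at 1.88 Å.

B: How far have the bonds come?

A: The bond orders are of Wiberg's kind, in the IAO basis and the charges are IAO charges, at B3LYP-D3(BJ)/def2-SVP. On the carbon side the saddle point has a C5-H5 bond order of 0.29 at the transition state and a C8-H5 bond order of 0.50. On the nitrogen side it has an N6-H6 bond order of 0.78 and an N4-H6 bond order of 0.11. The two carbon-nitrogen links come to a C5-N6 bond order of 1.40 and a C8-N4 bond order of 1.40.

B: Where does the charge go on the two nitrogens?

A: The reactant has a charge of -0.43 e on N4 at the reactant end of the path, and the saddle point has a charge of -0.69 e on N4 at the transition state. The other nitrogen shows a charge of -0.56 e on N6 at the reactant end of the path, and then a charge of -0.41 e on N6 at the transition state.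

B: What moves in the imaginary mode?

A: The saddle point has a single imaginary frequency of 851i cm-1. C5-H5 makes up 52% of the stretching of the four forming and breaking bonds in the imaginary mode, and C8-H5 makes up 41% of the stretching of the four forming and breaking bonds in the imaginary mode. N4-H6 makes up 7% of the stretching of the four forming and breaking bonds in the imaginary mode, and N6-H6 makes up 1% of the stretching of the four forming and breaking bonds in the imaginary mode.

B: How many stages does the path have?

A: The path has a single stage.

B: And bond by bond, as progress?

A: C5-H5 stands at 69% of its change in bond order at the transition state, and C8-H5 stands at 54% of its change in bond order. N6-H6 stands at 13% of its change in bond order, and N4-H6 stands at 10% of its change in bond order.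

B: And the four as a set?

A: On average the four forming and breaking bonds stand at 36% of their change in bond order. The blind forecast that the transition state would be central does not hold: this is an early transition state.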